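What could the forecaster see, and what not? It had the structures, the level, the medium and the list of bonds that change. It had no number from the calculation. The reaction as drawn is `COC(OC)[C@:4]1(OC)[CH:1]=[CH:7][C:9]1=O>>COC(OC)/[C:4](OC)=[CH:1]\[CH:7]=[C:9]=O`.

The step drawn here, read from left to right, is an electrocyclic ring opening of a cyclobutenone to a vinylketene.

What do the structures show? The reactant is a ring of four carbon atoms that holds one carbonyl group and one carbon-carbon double bond. The ring atoms are C4, C1, C7 and C9, joined in that order. C9 is the carbonyl carbon, and C1 and C7 share the ring double bond. C4 is saturated and carries a methoxy group and a dimethoxymethyl group. C9-C4 breaks. C1-C4 rises to a double bond, C7-C1 drops to a single bond, and C9-C7 rises to a double bond. The ring thus opens to a chain that ends in the ketene group at C9.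

How high should the barrier be? The forecaster reasoned that the methoxy group on C4 would stabilise the p orbital developing there as the breaking bond lengthened. It also expected the opening of the four-membered ring to push the step forward. The carbonyl group at C9 was thought to help by accepting density. The forecaster argued that a real bond would still have to be cleaved, and that this would keep the step from coming free of cost.

What should the saddle point look like? The forecaster pictured C9-C4 there as stretched far past a single bond but short of the open product. It pictured the shift of pi density as only partly done at that point. The forecaster judged that the transition state would be central.

How high is the climb in the calculation? Energies are given in electronic energy at ωB97M-V/def2-TZVP//B3LYP-D3(BJ)/def2-SVP in the gas phase, unless something else is named, and a barrier is counted from the minimum at the reactant end of the path. The step comes out with a barrier of 25.4 kcal/mol in electronic energy above the minimum at the reactant end of the path at ωB97M-V/def2-TZVP//B3LYP-D3(BJ)/def2-SVP in the gas phase. The blind forecast of 27.0 kcal/mol for the barrier in electronic energy above the minimum at the reactant end of the path at ωB97M-V/def2-TZVP//B3LYP-D3(BJ)/def2-SVP in the gas phase was 1.6 kcal/mol too high, which counts as a hit.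

What does the step as a whole come to? The calculation has a reaction energy in electronic energy between the minima at the two ends of the path at ωB97M-V/def2-TZVP//B3LYP-D3(BJ)/def2-SVP in the gas phase that comes to -4.6 kcal/mol. The transition state carries a single imaginary frequency of 558i cm-1, and the path runs in one stage.

How long is the breaking bond at the top? The path starts with C9-C4 at 1.59 Å at the reactant end of the path and reaches C9-C4 at 2.11 Å at the transition state. The forecast of 2.10 Å for C9-C4 was 0.01 Å too short, which counts as a hit.

How are the two ends of that bond charged, and how far have the bonds come? The bond orders are of Wiberg's kind, in the IAO basis and the charges are IAO charges, at B3LYP-D3(BJ)/def2-SVP. The carbonyl end has C9 with a charge of 0.34 e at the reactant end of the path and C9 with a charge of 0.35 e at the transition state. The other end has C4 with a charge of 0.15 e at the reactant end of the path and C4 with a charge of 0.12 e at the transition state. The breaking bond stands at a C9-C4 bond order of 0.38, and C9-C4 has made 60% of its change in bond order. The remaining bonds of the list show a C9-C7 bond order of 1.33, a C1-C4 bond order of 1.27 and a C7-C1 bond order of 1.44.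

And the look of the transition state? The blind forecast that the transition state would be central holds: the transition state is central.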